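The question is how high the barrier of `C[C:2]1=[CH:4][C:9](=O)[C@:6]1(C)Cc1ccccc1>>C/[C:2]([CH:4]=[C:9]=O)=[C:6](/C)Cc1ccccc1` is, how long the breaking bond is at the transition state, and where that transition state stands between the two ends of the path.

The forecaster reasoned from the four-membered ring at sight of the structures: it expected the ring to unzip as the C9-C6 bond stretched. The drawn ring holds C2, C4, C9 and C6, with the carbonyl on C9, a methyl group on C2, and a methyl and a benzyl group on C6. C9-C6 is the bond that breaks. As drawn, from left to right, this step is an electrocyclic ring opening of a cyclobutenone to a vinylketene.

The forecaster pictured the double bond moving from C4-C2 to C2-C6. It expected C9-C4 to gain double-bond character on the way to the cumulated ketene. The forecaster argued that the two alkyl groups on C6 would stabilise the partial radical or cationic character developing there. The methyl group on C2 was thought to give mild support to the growing diene-like system. The benzyl group was expected to act mostly as a spectator. The forecaster concluded that the barrier should lie under that of a bare cyclobutenone. It also reasoned that a carbon-carbon sigma bond would have to be largely broken at the transition state, and that this would keep the barrier from falling away. For the geometry, the forecaster pictured C9-C6 at the transition state as stretched beyond a single bond and short of full separation. It reasoned that a bond partly broken and new double bonds partly formed would make the transition state central.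

Now to the calculation, taking the energy profile as the first matter. The path runs in one stage. Unless something else is named, an energy here is an enthalpy at ωB97M-V/def2-TZVP on geometries from B3LYP-D3(BJ)/def2-SVP in the gas phase, and a barrier is counted from the minimum at the reactant end of the path. The step carries a reaction energy in enthalpy between the minima at the two ends of the path at ωB97M-V/def2-TZVP//B3LYP-D3(BJ)/def2-SVP in the gas phase that comes to 5.2 kcal/mol. For the barrier itself, the calculation gives a 30.6 kcal/mol barrier in enthalpy above the minimum at the reactant end of the path at ωB97M-V/def2-TZVP//B3LYP-D3(BJ)/def2-SVP in the gas phase. The blind forecast of 27.0 kcal/mol for the barrier in enthalpy above the minimum at the reactant end of the path at ωB97M-V/def2-TZVP//B3LYP-D3(BJ)/def2-SVP in the gas phase lies 3.6 kcal/mol under the calculated value.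

The breaking bond is the next matter. The optimised structures have C9-C6 measuring 1.57 Å at the reactant end of the path and C9-C6 measuring 2.13 Å at the transition state. The forecast of 2.10 Å for C9-C6 is 0.03 Å shorter than the calculated value and counts as a hit.

That leaves the look of the transition state. The charges are IAO charges and the bond orders are of Wiberg's kind, in the IAO basis, at B3LYP-D3(BJ)/def2-SVP. The breaking bond shows a C9-C6 bond order of 0.39 at the transition state, and C9-C6 has covered 60% of the way to its product bond order. Its neighbours in the ring show a C9-C4 bond order of 1.38, a C2-C6 bond order of 1.30 and a C4-C2 bond order of 1.35. The blind forecast that the transition state would be central holds: the transition state is central.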